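How far along its path does the saddle point of this step lie, and does the step go with its class?

Start with the ring of atoms in which the bonds change, and read it off the reaction as drawn, `CC(C)/[CH:9]=[S+:6]/[O-:3].C[C:5]#[C:4]c1ncco1>>CC(C)[C@H:9]1[S:6][O:3][C:5](C)=[C:4]1c1ncco1`. As drawn, from left to right, this step is a 1,3-dipolar cycloaddition of a sulfine (a thiocarbonyl oxide) to an alkyne. At the saddle point the reacting atoms form a ring of five: C9, S6, O3, C5 and C4.

Take the sulfine `CC(C)/[CH:9]=[S+:6]/[O-:3]` from its carbon end. C9 carries a hydrogen and an isopropyl group, and it is drawn with a double bond to S6. S6 carries the formal positive charge and is joined to O3, which carries the formal negative charge. So C9, S6 and O3 make one connected chain, with carbon at one end and oxygen at the other.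

Now the alkyne `C[C:5]#[C:4]c1ncco1`. Its triple bond joins C5 and C4. C5 carries a methyl group. C4 carries an oxazole ring, attached through the ring carbon that stands between the ring nitrogen and the ring oxygen. Each alkyne carbon thus has one substituent, and the two substituents differ.

Which ends meet? The labels tell you: C9 meets C4, and O3 meets C5. So the carbon with the isopropyl group bonds to the carbon with the oxazole ring, and the oxygen bonds to the carbon with the methyl group. Two new bonds form, C9-C4 and O3-C5. C9-S6 drops to a single bond, and C4-C5 drops to a double bond. S6-O3 is drawn as a single bond on both sides.

The product `C[C:5]1=[C:4](c2ncco2)[C@@H:9](C(C)C)[S:6][O:3]1` is a neutral five-membered ring holding one sulfur, one oxygen and three carbons. In it, S6 is bonded to C9 and to O3, O3 to C5, and C4 to C9. C5 still carries its methyl group and C4 its oxazole ring. C9 still carries its hydrogen and its isopropyl group, and it is drawn as a stereocentre.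

Counted from the complex of the two partners, the energies are electronic, at B3LYP-D3(BJ)/def2-SVP in the gas phase; how far a bond has come is measured by the share made of its change in Wiberg bond order from end to end of the path. The barrier comes to 18.2 kcal/mol, the reaction energy to -60.6 kcal/mol. The saddle point in numbers: C9-C4 2.35 Å (bond order 0.29) and O3-C5 2.07 Å (bond order 0.32). At the saddle point the two forming bonds have come 29% of their way on the mean; its class, 405 steps computed alike, has a median of 30%, with eight of ten from 28% to 31%: this step lies at the lower edge of that span, within a point of its end. Of these steps the half with a reaction energy of -57.5 kcal/mol or under has its saddle points at a median of 29%, the other half at 30%: within a point of each other: in this class the two halves do not part; this step is of the more downhill half. From class to class: of the 87 classes computed alike, the third whose median reaction energies are the most downhill (-107.9 kcal/mol to -31.5 kcal/mol) has its classes' saddle points at a median of 27%, the middle third 39%, the third at the uphill end (-9.5 kcal/mol to +39.7 kcal/mol) 51%; this step's class, at -57.5 kcal/mol, is of the first third; for related steps textbooks know this direction, the more downhill the earlier the saddle point, as the Hammond postulate. In this step's class the bonds have come within 2 points of the class's median in eight of ten or more of the steps: so much to allow for on a next step of the class. Oxidised sulfur needs a larger basis than def2-SVP. With the geometries unchanged, a better level, ωB97M-V/def2-TZVP, gives this step a barrier of 24.9 kcal/mol and a reaction energy of -52.2 kcal/mol. At ωB97M-V/def2-TZVP the median reaction energy for this step's class would be about -50 kcal/mol in place of -57.5 kcal/mol.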